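The structures as drawn: `[n:7]1[n:1][c:6](-c2ccc(cc2)C(=O)N[C@@H]2[C@H]([C@@H](OC2)CNCCCCCCC)O)[n:3][n:11][c:9]1C.CO[CH:8]=[CH2:4]>>c1([C@:6]23[N:3]=[N:11][C@:9]([N:7]=[N:1]3)(C)[C@@H:8](OC)[CH2:4]2)ccc(cc1)C(=O)N[C@@H]1[C@@H](O)[C@H](CNCCCCCCC)OC1`. On the tetrazine ring of the substrate, C6 carries the benzene ring that bears the amide, and C9 carries a methyl group. The nitrogens N3 and N11 link these two carbons on one side, and N1 and N7 on the other. In the methyl vinyl ether, the methoxy group sits on C8, and C4 is the methylene end, with only hydrogens on it.

Which bonds have to change? This is a cycloaddition of an alkene to a tetrazine, as far as the bicycle that still holds nitrogen. C6-C4 and C9-C8 are the new bonds, so the methylene end joins the ring carbon with the benzene ring, and the methoxy-bearing carbon joins the ring carbon with the methyl group. C4-C8 turns into a single bond. N3-N11 and N7-N1 rise to double bonds. Nothing in the drawing shows whether the two new bonds take shape evenly. Behind both geometries and energies stands OrbMol v2, which is a neural network potential. The potential approximates ωB97M-V with def2-TZVPD. A small network taught on like steps at the potential's target DFT level corrected geometries and energies alike.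

Do they reach the same length at the saddle point? C6-C4 at the saddle point, 1.98 Å, is shorter than C9-C8, 2.31 Å.

In what comes next, GFN2-xTB yielded the Wiberg bond orders and the charges. How far has each bond changed? The optimised structure has a C6-C4 bond order of 0.41 in the transition structure and a C9-C8 bond order of 0.22. The alkene bond shows a C4-C8 bond order of 1.45. Within the ring, the calculation shows an N3-N11 bond order of 1.55 and an N7-N1 bond order of 1.53. Around C9, the ring bonds carry an N11-C9 bond order of 1.26 and a C9-N7 bond order of 1.26. Around C6, they carry a C6-N3 bond order of 1.16 and a C6-N1 bond order of 1.19.

Which partner gives electrons? The methyl vinyl ether has given up electron density at the saddle point, and the substrate has taken up electron density at the transition state.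

How high is the climb? For the energies, counting starts at the partners' complex, in gas-phase electronic energy. The calculation assigns this step a 21.1 kcal/mol barrier. The barrier starts from a single arrangement and conformer of the partners, and a lower one may exist.

And where does the step finish? The bicycle comes with a -14.1 kcal/mol reaction energy, from one end of the path to the other.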